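Question: for the addition of `C[N:9]=[N+:6]=[N-:2]` to `[CH2:1]=[C:8](OC(C)=O)C(=O)OC`, follow the bond changes along the reaction path and state where the transition state lies and how high the barrier is.

The reacting atoms form a ring of five atoms: C1, C8, N9, N6 and N2. The labelled reaction is `C[N:9]=[N+:6]=[N-:2].COC(=O)[C:8](OC(C)=O)=[CH2:1]>>COC(=O)[C@:8]1(OC(C)=O)[N:9](C)[N:6]=[N:2][CH2:1]1`. In the azide `C[N:9]=[N+:6]=[N-:2]`, N9 carries the methyl group, N6 is the central nitrogen with the formal positive charge, and N2 is the terminal nitrogen with the formal negative charge. In the alkene `COC(=O)[C:8](OC(C)=O)=[CH2:1]`, C1 is the methylene end, and C8 bears both the methyl ester group and the acetoxy group. Two bonds form. N9-C8 forms between the methylated nitrogen and the substituted carbon. N2-C1 forms between the terminal nitrogen and the methylene carbon. C8-C1 drops to a single bond, and N9-N6 drops to a single bond as well. N6 and N2 stay linked by a double bond in the drawn product `COC(=O)[C@@:8]1(OC(C)=O)[CH2:1][N:2]=[N:6][N:9]1C`, whose five-membered ring holds three nitrogens in a row and makes C8 a stereocentre with four different neighbours.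

Three questions are open. Do the bonds change in one go or in separate phases? Where on the path does the transition state lie? How high is the barrier?

Two conventions come in here. For everything that concerns the bonds, charges are IAO charges and bond orders are Wiberg bond orders in the IAO basis. For the energies, what follows is electronic energy at B3LYP-D3(BJ)/def2-SVP in the gas phase wherever nothing else is named, with each barrier counted from the complex of the two partners.

On the manner of the change, along the path the bonds change in one stage.

The walk along the path starts on the reactant side, and the things to look at are the two gaps between the partners, from N9 to C8 and from N2 to C1. In the calculation, 25% into the stretch of the path in which the bonds change, the electronic energy at B3LYP-D3(BJ)/def2-SVP in the gas phase stands at 15.8 kcal/mol above the complex of the two partners; N9-C8 is 2.32 Å long (bond order 0.14), N2-C1 is 2.29 Å long (0.19).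

Next comes the position of the saddle point on this stretch. According to the computed path, the transition state lies at 44% of the stretch of the path in which the bonds change; judged by how far the bond changes have come, the transition state is early.

Each of the two new bonds has its own midpoint of change, and these can be located on the same scale. For the bond at the substituted carbon, N9-C8 reaches half of its change at 60% of the stretch of the path in which the bonds change. For the bond at the methylene end, N2-C1 reaches half of its change at 50% of that stretch.

Beyond the saddle point the ring is closing, and the same two distances and their bond orders are again what to read. On the product side, 77% into the stretch of the path in which the bonds change, the electronic energy at B3LYP-D3(BJ)/def2-SVP in the gas phase stands at 3.7 kcal/mol above the complex of the two partners; N9-C8 is 1.82 Å long (bond order 0.69), N2-C1 is 1.69 Å long (0.84).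

What remains is the height of the barrier. The path's own level yields a barrier in electronic energy above the complex of the two partners at B3LYP-D3(BJ)/def2-SVP in the gas phase that comes to 19.2 kcal/mol. A single-point energy on the same geometries yields a barrier in electronic energy above the complex of the two partners at ωB97M-V/def2-TZVP//B3LYP-D3(BJ)/def2-SVP in the gas phase that comes to 22.5 kcal/mol.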